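The ring to watch is the one the reacting atoms form at the saddle point of `[N-:4]=[N+:8]=[O:2].C[C:9]#[C:5]c1ccc(F)cc1>>C[c:9]1[n:4][n:8][o:2][c:5]1-c1ccc(F)cc1`: five atoms in all, O2, N8, N4, C9 and C5. As drawn, from left to right, this step is a 1,3-dipolar cycloaddition of nitrous oxide to an alkyne.

Start with the left side. Nitrous oxide, `[N-:4]=[N+:8]=[O:2]`, is a chain of three atoms with N8 in the middle, O2 at one end and N4 at the other. The alkyne, `C[C:9]#[C:5]c1ccc(F)cc1`, carries a methyl group on C9 and the fluorophenyl ring on C5. On the right, in `C[c:9]1[n:4][n:8][o:2][c:5]1-c1ccc(F)cc1`, the atoms of the chain and the two alkyne carbons have closed up into one ring, and each carbon keeps its group. Two bonds form to get there, O2-C5 and N4-C9. The oxygen end of the chain ties to the carbon with the aryl group, and the nitrogen end ties to the carbon with the methyl group. In the drawing, C5-C9 is a triple bond on the left and a ring bond on the right.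

Anyone who makes compounds wants plain answers here. How high is the barrier? How much energy comes out over the whole step? And how far do those numbers differ from one level to the next?

The saddle point and the minima on both sides were optimised at B3LYP-D3(BJ)/def2-SVP; every other level here is a single point on those structures. What follows is electronic energy at B3LYP-D3(BJ)/def2-SVP in the gas phase, with each barrier counted from the separated molecules, wherever nothing else is named. Going from the two molecules to the saddle point costs a barrier of 24.6 kcal/mol above the separated molecules, in electronic energy at B3LYP-D3(BJ)/def2-SVP in the gas phase. The whole step, from the alkyne and nitrous oxide to the ring, comes with a reaction energy that comes to -43.8 kcal/mol between the separate, relaxed molecules of the two sides, in electronic energy at B3LYP-D3(BJ)/def2-SVP in the gas phase.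

Now keep the basis set and change the functional, which brings us to B3LYP/def2-SVP. The saddle point here shows a barrier of 29.5 kcal/mol above the separated molecules, in electronic energy at B3LYP/def2-SVP//B3LYP-D3(BJ)/def2-SVP in the gas phase. Set against B3LYP-D3(BJ)/def2-SVP, B3LYP/def2-SVP//B3LYP-D3(BJ)/def2-SVP raises the barrier, counted from the separated molecules, by 4.9 kcal/mol; both barriers are in electronic energy in the gas phase. For the whole step, this single point gives a reaction energy that comes to -38.4 kcal/mol between the separate, relaxed molecules of the two sides, in electronic energy at B3LYP/def2-SVP//B3LYP-D3(BJ)/def2-SVP in the gas phase.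

Then go back to the functional of the optimisation and change the basis set, which gives B3LYP-D3(BJ)/def2-TZVP. On the same structures the saddle point shows a barrier of 27.7 kcal/mol above the separated molecules, in electronic energy at B3LYP-D3(BJ)/def2-TZVP//B3LYP-D3(BJ)/def2-SVP in the gas phase. The whole step comes with a reaction energy that comes to -38.0 kcal/mol between the separate, relaxed molecules of the two sides, in electronic energy at B3LYP-D3(BJ)/def2-TZVP//B3LYP-D3(BJ)/def2-SVP in the gas phase. Put beside the barrier from the optimisation level, the picture is this: set against B3LYP-D3(BJ)/def2-SVP, B3LYP-D3(BJ)/def2-TZVP//B3LYP-D3(BJ)/def2-SVP raises the barrier, counted from the separated molecules, by 3.1 kcal/mol; both barriers are in electronic energy in the gas phase.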